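Read as drawn, the reactant `Br[C:9]([CH2:5][CH2:8][CH:1]=[CH2:2])=[CH2:3]` is a chain of six carbon atoms with a double bond at each end. One of these alkene units is a plain vinyl group, made of C1 and C2. The other is made of C9 and C3, and C9 also carries the bromine atom. Two methylene groups, C5 and C8, link the two units. In the product `Br[C:9](=[CH2:5])[CH2:3][CH2:2][CH:1]=[CH2:8]` the bromine still sits on C9, but its neighbours have changed roles. C2-C3 forms between the two terminal alkene carbons. C8-C5 breaks in the middle of the chain. C1-C8 rises to a double bond, and C5-C9 rises to a double bond as well. C2-C1 drops to a single bond, and C9-C3 drops to a single bond. Stripped of labels, reactant and product are the same compound. The six reacting atoms form a ring in the transition state, and its shape is a boat.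

What would one expect from these structures alone? The forecaster reasoned that an exchange between identical compounds should have two mirror-image halves in energy. It reasoned that the saddle should therefore sit at the midpoint of the bond changes. The forecaster thought that neither sigma bond should have a reason to run in front of the other, so that the two would change together. It expected a single continuous rise to one saddle and a matching descent. For the height, the forecaster argued that bromine on the middle carbon of one allyl unit should give a weak stabilisation. It held that the boat arrangement should cost extra energy against the chair, and it guessed its barrier on that basis.

Two conventions are needed for the walk along the path: the level is B3LYP-D3(BJ)/def2-SVP in the gas phase and the energies are given in electronic energy, unless something else is named; a barrier is counted from the minimum at the reactant end of the path. Further, the bond orders are of Wiberg's kind, in the IAO basis.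

Near the reactant end the things to look at are the gap between the two terminal carbons and the state of the central sigma bond: at 5% of the stretch of the path in which the bonds change the electronic energy at B3LYP-D3(BJ)/def2-SVP in the gas phase is 18.0 kcal/mol above the minimum at the reactant end of the path, with C2-C3 at 2.59 Å (bond order 0.05), C8-C5 at 1.65 Å (0.91).

The top of the path comes next. The calculation gives a 38.1 kcal/mol barrier in electronic energy above the minimum at the reactant end of the path at B3LYP-D3(BJ)/def2-SVP in the gas phase. With the second functional on the same geometries it gives a 44.0 kcal/mol barrier in electronic energy above the minimum at the reactant end of the path at ωB97M-V/def2-TZVP//B3LYP-D3(BJ)/def2-SVP in the gas phase. On the height, the blind forecast of 40.0 kcal/mol for the barrier in electronic energy above the minimum at the reactant end of the path at B3LYP-D3(BJ)/def2-SVP in the gas phase came out 1.9 kcal/mol too high, which counts as a hit. On the location of the saddle, the blind forecast that the transition state would be central holds: judged by how far the bond changes have come, the transition state is central.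

Beyond the saddle the same two contacts are worth a second look, on the product side: at 75% of the stretch of the path in which the bonds change the electronic energy at B3LYP-D3(BJ)/def2-SVP in the gas phase is 29.1 kcal/mol above the minimum at the reactant end of the path, with C2-C3 at 1.87 Å (bond order 0.78), C8-C5 at 2.40 Å (0.14).

Two questions remain. On the sequence of the two sigma bonds, the blind forecast that the two bonds would change together along the path is one that the numbers lean against: the bond orders put the breaking of C8-C5 slightly ahead of the forming of C2-C3, though the lead is not large enough on every measure for a firm call. On the form of the profile, the forecast that the path would run in one stage holds: the path runs in one stage.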